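In `CC(=O)[CH:7]=[N+:2]=[N-:8]` the carbon C7 carries one hydrogen and an acetyl group and is joined to N2, the central nitrogen with the formal positive charge; N2 is joined in turn to the terminal N8, which bears the formal negative charge. In `COC[CH:6]=[CH2:1]` the double bond runs between C1, an unsubstituted methylene end, and C6, which holds the methoxymethyl group. The product `COC[C@H:6]1[N:8]=[N:2][C@H:7](C(C)=O)[CH2:1]1` shows what has to happen. C7-C1 forms and N8-C6 forms, so the two ends of the three-atom unit are tied to the two alkene carbons and a ring closes. C7-N2 drops to a single bond and C1-C6 drops to a single bond, while the drawn double bond of the product lies between N2 and N8. The acetyl group stays on C7 and the methoxymethyl group stays on C6, each next to a ring nitrogen, with C1 as the methylene member between the two substituted carbons. At the saddle point the reacting atoms form a ring of five atoms, and the carbonyl of the acetyl group is s-trans to the C7-N2 bond.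

How high does this saddle point lie above the two reactants, and by how many kilocalories per mole does the answer depend on the level at which the energy is evaluated? A convention comes before any energy: the level is B3LYP-D3(BJ)/def2-SVP in the gas phase and the energies are given in electronic energy, unless something else is named; a barrier is counted from the separated molecules. The saddle point and the minima on both sides were optimised at that level, and every other level enters as a single point on those structures.

The shifts come before the barriers themselves, with the hybrid levels ahead of the range-separated ones. Set against B3LYP-D3(BJ)/def2-SVP, B3LYP-D3(BJ)/def2-TZVP//B3LYP-D3(BJ)/def2-SVP raises the barrier, counted from the separated molecules, by 3.1 kcal/mol, both in electronic energy in the gas phase. Set against B3LYP-D3(BJ)/def2-SVP, PBE0-D3(BJ)/def2-TZVP//B3LYP-D3(BJ)/def2-SVP raises the barrier, counted from the separated molecules, by 1.8 kcal/mol, both in electronic energy in the gas phase. Set against B3LYP-D3(BJ)/def2-SVP, ωB97M-V/def2-TZVP//B3LYP-D3(BJ)/def2-SVP raises the barrier, counted from the separated molecules, by 3.8 kcal/mol, both in electronic energy in the gas phase. Set against B3LYP-D3(BJ)/def2-SVP, ωB97X-D/def2-TZVP//B3LYP-D3(BJ)/def2-SVP raises the barrier, counted from the separated molecules, by 6.2 kcal/mol, both in electronic energy in the gas phase.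

What, then, are the barriers in the same order of levels? In the calculation, on the geometries optimised at B3LYP-D3(BJ)/def2-SVP, the saddle point's and those of the minima on both sides, the barrier in electronic energy above the separated molecules in the gas phase comes to 13.2 kcal/mol at B3LYP-D3(BJ)/def2-SVP, 16.4 kcal/mol at B3LYP-D3(BJ)/def2-TZVP, 15.0 kcal/mol at PBE0-D3(BJ)/def2-TZVP, 17.0 kcal/mol at ωB97M-V/def2-TZVP and 19.5 kcal/mol at ωB97X-D/def2-TZVP.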